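Which bonds are made and which are broken can be read from the reaction as drawn: `CC[C:1](C)=[N+:7]=[N-:9].Cl[C:5]#[CH:8]>>CC[C@@:1]1(C)[N:7]=[N:9][C:5](Cl)=[CH:8]1`. The step drawn here, read from left to right, is a 1,3-dipolar cycloaddition of a diazo compound to an alkyne. Two bonds form, C1-C8 and N9-C5, and none is drawn as breaking. C1-N7 drops to a single bond, and the triple bond C8-C5 becomes a double bond. In the diazo compound, the reacting carbon C1 bears a methyl and an ethyl group, and the chain C1, N7, N9 has a formal positive charge on N7 and a formal negative charge on N9. The alkyne is chloroethyne: C5 bears the chlorine atom and C8 bears a hydrogen atom. The product is a five-membered ring of C1, N7, N9, C5 and C8 with no formal charges. Its C1 is a stereocentre, drawn in one configuration, bearing the methyl group, the ethyl group, N7 and C8. A barrier is counted from the separated molecules; nothing was optimised in a solvent model: the gas-phase geometries are kept, and the energy in such a model is computed on them as they are; barriers are told in electronic energy, at B3LYP-D3(BJ)/def2-SVP. For this step the calculation gives a barrier of 8.3 kcal/mol in the gas phase and of 8.5 kcal/mol in a conductor-like polarizable continuum model of toluene, a shift of +0.2 kcal/mol with the change of medium. Taking the 739 counted steps of the class together, the median shift of the barrier is +1.0 kcal/mol; eight of ten lie between +0.1 kcal/mol and +1.7 kcal/mol; this step belongs to those counted and lies within that span. Turning to a further step of this class, the barrier in the conductor-like model of toluene is estimated as the one in the gas phase plus 1.0 kcal/mol, in most cases within 0.9 kcal/mol, the farthest that the span runs from its median; the margin tells how well the one medium's barrier can stand in for the other's, nothing on the continuum model's accuracy; at 0.9 kcal/mol the margin is over half of the median's 1.0 kcal/mol: the rule says which way the barrier shifts rather than how far. Carried out on this step, the rule gives 8.3 kcal/mol plus 1.0 kcal/mol, that is 9.3 kcal/mol; the barrier computed in the conductor-like model of toluene is 8.5 kcal/mol, and that leaves 0.8 kcal/mol, inside the margin; the barrier in the gas phase, left as it is, lies 0.2 kcal/mol from the value computed in the conductor-like model of toluene: nearer than the rule's estimate.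

How often such an estimate holds was counted on some computed cases of the class; for further cases it may hold less often.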